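`C1CC1[N+:1](=[CH2:4])[O-:6].C[C:7](C)=[N:9]C(F)(F)F`

What is meant by the barrier of this step, and how high is it?

Two bonds have to be made, C4-N9 and O6-C7, in the reaction `C1CC1[N+:1](=[CH2:4])[O-:6].C[C:7](C)=[N:9]C(F)(F)F>>C[C:7]1(C)[O:6][N:1](C2CC2)[CH2:4][N:9]1C(F)(F)F`. As drawn, no bond breaks: C4-N1 drops to a single bond, and N9-C7 drops to a single bond. The product carries a five-membered ring. As drawn, from left to right, this step is a 1,3-dipolar cycloaddition of a nitrone to an imine. The transition state in the calculation is endo, with the trifluoromethyl group on N9 pointing to the side of N1.

How high does the saddle point stand above the starting molecules? How far does that number move with the kind of energy, and how far with the starting point of the count?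

What follows is electronic energy at ωB97M-V/def2-TZVP on geometries from B3LYP-D3(BJ)/def2-SVP in the gas phase, with each barrier counted from the separated molecules, wherever nothing else is named. On this footing the step has a barrier of 6.9 kcal/mol above the separated molecules, in electronic energy at ωB97M-V/def2-TZVP//B3LYP-D3(BJ)/def2-SVP in the gas phase. With zero-point energy the calculation gives a barrier of 8.7 kcal/mol above the separated molecules, in electronic energy with zero-point energy at ωB97M-V/def2-TZVP//B3LYP-D3(BJ)/def2-SVP in the gas phase. Enthalpy comes next, with a barrier of 7.9 kcal/mol above the separated molecules, in enthalpy at ωB97M-V/def2-TZVP//B3LYP-D3(BJ)/def2-SVP in the gas phase. Free energy brings a barrier of 23.0 kcal/mol above the separated molecules, in free energy (harmonic, 1 atm) at ωB97M-V/def2-TZVP//B3LYP-D3(BJ)/def2-SVP in the gas phase.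

The treatment of low modes after Grimme gives each vibration an entropy between that of a harmonic oscillator and that of a free rotor, closer to the rotor the softer the vibration, and it leaves zero-point energy and enthalpy harmonic. That treatment gives a barrier of 23.2 kcal/mol above the separated molecules, in free energy (low modes after Grimme, 1 atm) at ωB97M-V/def2-TZVP//B3LYP-D3(BJ)/def2-SVP in the gas phase. The change of standard state leads to a barrier of 21.1 kcal/mol above the separated molecules, in free energy (harmonic, 1 M) at ωB97M-V/def2-TZVP//B3LYP-D3(BJ)/def2-SVP in the gas phase and, with the low modes treated in the same way, to a barrier of 21.3 kcal/mol above the separated molecules, in free energy (low modes after Grimme, 1 M) at ωB97M-V/def2-TZVP//B3LYP-D3(BJ)/def2-SVP in the gas phase.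

From where is the barrier counted? The two partners also form a complex, and this minimum at the reactant end of the path is a starting point of its own. Counted from there, the step has a barrier of 16.3 kcal/mol above the complex of the two partners, in electronic energy at ωB97M-V/def2-TZVP//B3LYP-D3(BJ)/def2-SVP in the gas phase. The same starting point gives a barrier of 20.2 kcal/mol above the complex of the two partners, in free energy (harmonic, 1 M) at ωB97M-V/def2-TZVP//B3LYP-D3(BJ)/def2-SVP in the gas phase. Counted from the complex of the two partners the barrier in electronic energy at B3LYP-D3(BJ)/def2-SVP in the gas phase is 11.8 kcal/mol higher than counted from the separated molecules. Keep basis-set superposition in mind: with a double-zeta basis, partners that sit close use each other's basis functions, so the complex and the saddle point both come out a few kcal/mol too low relative to the separated molecules.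

The path ends with a reaction energy of -12.3 kcal/mol between the minima at the two ends of the path, in electronic energy at ωB97M-V/def2-TZVP//B3LYP-D3(BJ)/def2-SVP in the gas phase. The same path shows a reaction energy of -8.4 kcal/mol between the minima at the two ends of the path, in electronic energy at B3LYP-D3(BJ)/def2-SVP in the gas phase.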